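`FC(F)(F)c1ccc([S@H+:6][SiH2-:9])cc1>>FC(F)(F)c1ccc([S:6][SiH3:9])cc1`

`Cc1ccc([S@H+:6][SiH2-:9])cc1>>Cc1ccc([S:6][SiH3:9])cc1`

Each of the two reactions drawn here, read from left to right, is a shift of a hydrogen from sulfur to silicon in the Lewis adduct of a silylene with a single thiol molecule, the second half of the insertion into the S-H bond, computed in the gas phase.

Same core in both, with the same labels throughout. In the trifluoromethyl member and the methyl member alike, the reactant has S6 bonded to a benzene ring, to H6 and to Si9, and S6 bears a formal positive charge. Si9 holds two hydrogens of its own besides S6, which makes three bonds, and it bears a formal negative charge. The change as drawn is one step, and it is the same in both members: Si9-H6 forms and S6-H6 breaks. S6 and Si9 are joined by a single bond as drawn on both sides.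

The one thing that differs is the ring substituent: a trifluoromethyl group in the trifluoromethyl member, a methyl group in the methyl member. In each it stands para to the ring carbon that bears S6. It is bonded neither to a reacting atom nor to an atom next to one, and the ring lies between it and S6.

Products: both formal charges are gone. S6 has two bonds, one to the ring and one to Si9. Si9 has four, one to S6 and three to hydrogens, the former H6 among them.

For either member a barrier is the height above the reactant at its lowest located minimum; two barriers that lie 1.0 kcal/mol or less apart count as too close to call; the barriers are given at B3LYP-D3(BJ)/def2-SVP, in the gas phase, all of them; both kinds of energy are computed on one set of geometries, optimised at B3LYP-D3(BJ)/def2-SVP, with the harmonic frequencies from there; zero-point-corrected means that the zero-point energy of the harmonic vibrations is added to the electronic energy.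

In electronic energy the calculation gives 11.5 kcal/mol for the trifluoromethyl member and 13.1 kcal/mol for the methyl member: the trifluoromethyl member has the lower barrier, by 1.6 kcal/mol.

In the zero-point-corrected energy the barrier is 9.3 kcal/mol for the trifluoromethyl member and 10.8 kcal/mol for the methyl member; the gap is 1.5 kcal/mol, and the lower barrier is the trifluoromethyl member's.

The trifluoromethyl member's barrier moves by -2.2 kcal/mol from electronic energy to the zero-point-corrected energy, the methyl member's by -2.3 kcal/mol; with its sign, as the methyl member's barrier less the trifluoromethyl member's, the gap reads +1.6 kcal/mol and then +1.5 kcal/mol: a move of 0.1 kcal/mol.

Among 123 counted pairs that 117 reactions of the class form, by size, the median move is 2.3 kcal/mol for a barrier and 0.1 kcal/mol for a gap, and eight gaps of ten move by 0.2 kcal/mol or less; of the 50 pairs with a called gap in electronic energy the order is the same in the zero-point-corrected energy for 49, the other way round for none and too close to call for 1; this pair is one of those counted.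

Turning to a further pair of the class, the gap in the zero-point-corrected energy is usually found within 0.2 kcal/mol of the gap in electronic energy; the barriers themselves move at least twice as far: 2.3 kcal/mol in the median against 0.1 kcal/mol; the 0.2 kcal/mol comes from the spread of the gaps' moves and says nothing of the error of the harmonic treatment.

With 0.1 kcal/mol, the move of this pair's gap lies within the allowance of 0.2 kcal/mol; and the order stands: the lower barrier is the trifluoromethyl member's in electronic energy and in the zero-point-corrected energy.

How often such an estimate holds was counted on some computed cases of the class; for further cases it may hold less often.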